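The reaction is `COC(=O)[C:5]1=[C:1](C=O)[C@@H:8]2CC[C@H:3]1[C:4]2=[O:6]>>COC(=O)[C:5]1=[CH:3]CC[CH:8]=[C:1]1C=O.[C-:4]#[O+:6]`, and two bonds have to break in it: C8-C4 and C3-C4, the two links that tie the carbonyl carbon C4 to the rest of the skeleton. No bond has to form between atoms that are unbonded in the reactant. Everything else is a change of order among atoms already joined.

What does the reactant look like? The reactant, `COC(=O)[C:5]1=[C:1](C=O)[C@@H:8]2CC[C@H:3]1[C:4]2=[O:6]`, is bicyclic. Its six-membered ring runs through C5, C1, C8, two methylene carbons and C3, and back to C5. C4 spans this ring as a one-atom bridge between the bridgehead carbons C8 and C3, and it carries O6 as a ketone. The ring holds one double bond, C1-C5, with the methyl ester group on C5 and the formyl group on C1.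

What leaves? With C8-C4 and C3-C4 broken, C4 and O6 make up a molecule of their own, `[C-:4]#[O+:6]`, carbon monoxide. C4-O6 rises to a triple bond in that molecule.

What remains of the ring? The six-membered ring stays whole in `COC(=O)[C:5]1=[CH:3]CC[CH:8]=[C:1]1C=O`. C8-C1 rises to a double bond, C5-C3 rises to a double bond, and C1-C5 drops to a single bond. The product is a cyclohexadiene with its two double bonds conjugated, the formyl group on C1 and the methyl ester group on C5. All of this belongs to the same step as drawn: two breaks and four changes of order.

How high is the saddle point of this step?

Energies are electronic, at B3LYP-D3(BJ)/def2-SVP; the barrier is counted from the minimum at the reactant end of the path; each number in a solvent rests on single points at the gas-phase geometries and is set against the gas phase; 0.5 kcal/mol or less counts as about the same. The calculation gives this step a barrier of 33.5 kcal/mol in the gas phase.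

Acetonitrile raises the barrier by 1.2 kcal/mol in the conductor-like model and raises it by 2.5 kcal/mol in SMD. Toluene raises the barrier by 0.7 kcal/mol in the conductor-like model and raises it by 2.0 kcal/mol in SMD. In the conductor-like model the barrier comes out about the same in acetonitrile and in toluene: 0.5 kcal/mol apart.

The charges are IAO charges. The labelled atoms are, as drawn, the ring carbons C1, C3, C5 and C8, the bridging carbonyl carbon C4 and its oxygen O6, and the bonds that change at them are C8-C4 and C3-C4, which break, C8-C1 and C5-C3, which rise to double bonds, C1-C5, which drops to a single bond, and C4-O6, which rises to a triple bond. The labelled atoms bear 0.38 e less charge, whatever its sign, at the transition state than at the reactant end of the path. In every 100 steps computed alike whose labelled atoms bear over 0.10 e less charge, signs aside, at the transition state, acetonitrile in the conductor-like model lowers the barrier in 31, raises it in 33 and leaves it about the same in 36: this step belongs to the 33 with the higher barrier; in SMD acetonitrile raises this step's barrier.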